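We begin with what the forecaster could see: the two structures, the bonds that change, the level, the medium and the question asked, with no number of the calculation in view. Let us write the step on the board: `COC(=O)[N-:7][N+:3](C)=[CH2:1].C/[CH:8]=[CH:9]\[N+](=O)[O-]>>COC(=O)[N:7]1[N:3](C)[CH2:1][C@H:9]([N+](=O)[O-])[C@@H:8]1C`. The step drawn here, read from left to right, is a 1,3-dipolar cycloaddition of an azomethine imine to an alkene. Partner A is `[CH2:1]=[N+:3](C)[N-:7]C(=O)OC`, which bears C1, N3 and N7, and partner B is `C/[CH:8]=[CH:9]\[N+](=O)[O-]`, which bears C8 and C9.

Let us read the drawing together. Partner A has an unsubstituted methylene at C1, a methyl on N3 and the ester group on N7. It carries a formal positive charge on N3 and a formal negative charge on N7. Partner B has a methyl on C8 and the nitro group on C9, and these two groups are drawn cis. Two bonds form, C1-C9 and N7-C8. C1-N3 drops to a single bond, and C9-C8 drops to a single bond.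

What can be reasoned from this alone? The forecaster mistook C1 for the nucleophilic end of partner A, which in an azomethine imine is the terminal nitrogen, N7, and wrongly reasoned that the nitro group would make C9 strongly electrophilic, when the electrophilic carbon is the far one, C8. Following the first of these mistakes, it wrongly judged N7 to be the less nucleophilic end. It reasoned from this supposed contrast between the two ends that C1-C9 should be the shorter forming bond at the transition state and N7-C8 the longer one. The forecaster assumed that the pair would be well matched. It reasoned that bringing two molecules together should add a free-energy cost on top of the electronic barrier. The forecaster inferred its figure for the barrier from these two thoughts. The forecaster pictured a ring only partly assembled at the transition state. It concluded that the transition state would be early.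

Now we turn to the calculation. Before any energy goes on the board we fix the convention: what follows is free energy (low modes after Grimme, 1 atm) at PBE0-D3(BJ)/def2-TZVP on geometries from B3LYP-D3(BJ)/def2-SVP in the gas phase, with each barrier counted from the separated molecules, wherever nothing else is named. The path runs in one stage. How high is the climb? The calculation gives a barrier of 13.2 kcal/mol at PBE0-D3(BJ)/def2-TZVP//B3LYP-D3(BJ)/def2-SVP in the gas phase, in free energy (low modes after Grimme, 1 atm), above the separated molecules. The blind forecast of 23.0 kcal/mol for the barrier in free energy (low modes after Grimme, 1 atm) above the separated molecules at PBE0-D3(BJ)/def2-TZVP//B3LYP-D3(BJ)/def2-SVP in the gas phase came out 9.8 kcal/mol too high. The step as a whole comes with a reaction energy of -33.2 kcal/mol at PBE0-D3(BJ)/def2-TZVP//B3LYP-D3(BJ)/def2-SVP in the gas phase, in free energy (low modes after Grimme, 1 atm), between the separate, relaxed molecules of the two sides.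

What do the two partners pay to reach the saddle point? The electronic distortion energy of partner B at B3LYP-D3(BJ)/def2-SVP in the gas phase, 8.1 kcal/mol, is larger than that of partner A, 6.8 kcal/mol. Against this cost we set an electronic interaction energy of -20.9 kcal/mol between the two distorted partners at the transition state at B3LYP-D3(BJ)/def2-SVP in the gas phase. Where do the frontier orbitals stand? On the board we put the HOMO of partner A at -6.0 eV at B3LYP-D3(BJ)/def2-SVP next to the LUMO of partner B at -2.5 eV at B3LYP-D3(BJ)/def2-SVP. The gap from the HOMO of partner B to the LUMO of partner A at B3LYP-D3(BJ)/def2-SVP, 6.4 eV, is larger than the gap from the HOMO of partner A to the LUMO of partner B at B3LYP-D3(BJ)/def2-SVP, 3.6 eV.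

Now the saddle point itself, one forming bond at a time. The optimised structure has C1-C9 at 2.36 Å at the transition state. The forecast of 2.12 Å for C1-C9 came out 0.24 Å too short. Turning to the bond at the nitrogen end, the same structure has N7-C8 at 2.12 Å. The forecast of 2.55 Å for N7-C8 came out 0.43 Å too long. For scale we also note C1-C9 at 1.53 Å at the product end of the path and N7-C8 at 1.48 Å.

We add a second convention for what comes next: by bond order is meant the Wiberg bond order in the IAO basis, by charge the IAO charge, at B3LYP-D3(BJ)/def2-SVP. The two forming bonds carry a C1-C9 bond order of 0.26 at the transition state and an N7-C8 bond order of 0.35. The two bonds drawn double in the reactants carry a C1-N3 bond order of 1.48 and a C9-C8 bond order of 1.45. How far have the forming bonds come? C1-C9 has covered 25% of the way to its product bond order, and N7-C8 has covered 34% of the way to its product bond order. On average the two forming bonds stand at 29% of their change in bond order. The blind forecast that the transition state would be early holds: the transition state is early.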